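`COC(=O)[C:2]#[N+:5][N-:3]C.CCO[C:7]#[CH:6]`

The task is to follow this step from the reactant end to the product end of its path, to say where the transition state lies, and to give the barrier and the reaction energy.

The ring in which the bonds change has five atoms, C2, N5, N3, C6 and C7, and the reaction as drawn is `COC(=O)[C:2]#[N+:5][N-:3]C.CCO[C:7]#[CH:6]>>CCO[c:7]1[c:2](C(=O)OC)[n:5][n:3](C)[cH:6]1`. As drawn, from left to right, this step is a 1,3-dipolar cycloaddition of a nitrile imine to an alkyne. One partner, `C[N-:3][N+:5]#[C:2]C(=O)OC`, supplies three of the ring atoms: C2, which carries the ester group and is drawn with a triple bond to N5, then N5 with its formal positive charge, and N3 with its formal negative charge and its methyl group. The other partner, `[CH:6]#[C:7]OCC`, supplies the remaining two: C7, which carries the ethoxy group, and C6, which carries the hydrogen, joined by a triple bond.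

In `CCO[c:7]1[cH:6][n:3](C)[n:5][c:2]1C(=O)OC` these five atoms stand in one ring, with the ester group on C2, the ethoxy group on C7, the methyl group on N3 and the hydrogen on C6, while N5 bears no substituent. Two bonds form, C2-C7 and N3-C6. Each new bond joins an atom of one partner to an atom of the other: C2-C7 joins carbon to carbon, and N3-C6 joins nitrogen to carbon. C2-N5 and C7-C6, drawn triple on the left, are ring bonds on the right.

The energies come next. For these, unless something else is named, barriers are counted from the complex of the two partners and given in electronic energy, in the gas phase, at B3LYP-D3(BJ)/def2-SVP. For the bonds that change, charges are IAO charges and bond orders are Wiberg bond orders in the IAO basis.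

How high is the barrier? The calculation gives a 15.0 kcal/mol barrier at B3LYP-D3(BJ)/def2-SVP in the gas phase, in electronic energy, above the complex of the two partners. Beside it stands a 16.0 kcal/mol barrier at ωB97M-V/def2-TZVP//B3LYP-D3(BJ)/def2-SVP in the gas phase, in electronic energy, above the complex of the two partners.

Where does the transition state lie? The transition state is reached at 19% of the stretch of the path in which the bonds change. How far have the bond changes come there? Judged by how far the bond changes have come at the transition state, 16% on average (under 40% early, over 60% late), the transition state is early; the per cent of the stretch says where it lies on the way, which is another measure. Along the path the bonds change in one stage.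

The atoms to watch along the path are C2 and C7 on one side of the ring, N3 and C6 on the other. In the calculation, at 25% of the stretch of the path in which the bonds change, the electronic energy at B3LYP-D3(BJ)/def2-SVP in the gas phase is 14.1 kcal/mol above the complex of the two partners, with C2-C7 at 2.11 Å (bond order 0.35), N3-C6 at 2.50 Å (0.25). The same two bonds, C2-C7 and N3-C6, are the ones to read again. Then, at 98% of that stretch the energy is -80.3 kcal/mol, with C2-C7 at 1.44 Å (bond order 1.20), N3-C6 at 1.45 Å (1.16).

The path goes on beyond the point at 98% of that stretch: the energy there is still 23.9 kcal/mol above the minimum at the product end of the path. The step has a reaction energy of -104.2 kcal/mol at B3LYP-D3(BJ)/def2-SVP in the gas phase, in electronic energy, between the minima at the two ends of the path.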